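`c1coc([C:7](/[CH:2]=[CH:4]/CCC[CH:8]=[CH2:1])=[CH2:3])n1`

Two bonds have to be made, C4-C8 and C3-C1, as you can see in `c1coc([C:7](/[CH:2]=[CH:4]/CCC[CH:8]=[CH2:1])=[CH2:3])n1>>c1coc([C:7]2=[CH:2][C@@H:4]3CCC[C@H:8]3[CH2:1][CH2:3]2)n1`. In the same step, C4-C2, C7-C3 and C8-C1 each drop to a single bond, and C2-C7 rises to a double bond. The oxazole ring on C7 is drawn alike on both sides. The product carries a six-membered ring fused to a five-membered ring.

As drawn, from left to right, this step is an intramolecular Diels-Alder reaction.

At the saddle point, the calculation has a trans ring fusion. How high is the climb to that point? Which number do you quote as the barrier, and what does each number count? We need a convention before we can answer. Here it is: unless something else is named, an energy here is an electronic energy at ωB97M-V/def2-TZVP on geometries from B3LYP-D3(BJ)/def2-SVP in the gas phase, and a barrier is counted from the reactant at its lowest located minimum.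

Start with the bare electronic energy. For this saddle point, the calculation finds a barrier in electronic energy above the reactant at its lowest located minimum at ωB97M-V/def2-TZVP//B3LYP-D3(BJ)/def2-SVP in the gas phase that comes to 24.5 kcal/mol. What comes next on the ladder? Zero-point motion enters, and you read a barrier in electronic energy with zero-point energy above the reactant at its lowest located minimum at ωB97M-V/def2-TZVP//B3LYP-D3(BJ)/def2-SVP in the gas phase that comes to 25.2 kcal/mol.

The enthalpy of activation is the enthalpy of the saddle point minus that of the reactant, with vibrational and thermal terms counted at both ends. For this step, you find a barrier in enthalpy above the reactant at its lowest located minimum at ωB97M-V/def2-TZVP//B3LYP-D3(BJ)/def2-SVP in the gas phase that comes to 23.9 kcal/mol.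

With free energy, the picture reads differently again: the step has a barrier in free energy (harmonic, 1 atm) above the reactant at its lowest located minimum at ωB97M-V/def2-TZVP//B3LYP-D3(BJ)/def2-SVP in the gas phase that comes to 28.2 kcal/mol. Treat the low modes differently and you reach a barrier in free energy (low modes after Grimme, 1 atm) above the reactant at its lowest located minimum at ωB97M-V/def2-TZVP//B3LYP-D3(BJ)/def2-SVP in the gas phase that comes to 27.2 kcal/mol. What about the standard state? The harmonic treatment then offers a barrier in free energy (harmonic, 1 M) above the reactant at its lowest located minimum at ωB97M-V/def2-TZVP//B3LYP-D3(BJ)/def2-SVP in the gas phase that comes to 28.2 kcal/mol. The Grimme treatment offers a barrier in free energy (low modes after Grimme, 1 M) above the reactant at its lowest located minimum at ωB97M-V/def2-TZVP//B3LYP-D3(BJ)/def2-SVP in the gas phase that comes to 27.2 kcal/mol.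

Now keep the structures and change the method. What happens to the electronic barrier? With the saddle point and the minima on both sides kept as optimised at B3LYP-D3(BJ)/def2-SVP, the barrier in electronic energy above the reactant at its lowest located minimum in the gas phase comes to 19.9 kcal/mol at B3LYP-D3(BJ)/def2-SVP, 23.0 kcal/mol at M06-2X/6-311+G(d,p), 21.7 kcal/mol at M06-2X/6-31G(d), 23.6 kcal/mol at ωB97X-D/def2-SVP and 24.5 kcal/mol at ωB97M-V/def2-TZVP.

Set each one against the method that produced the geometries. Going from B3LYP-D3(BJ)/def2-SVP to M06-2X/6-31G(d)//B3LYP-D3(BJ)/def2-SVP, in electronic energy in the gas phase, raises the barrier, counted from the reactant at its lowest located minimum, by 1.7 kcal/mol. Likewise, going from B3LYP-D3(BJ)/def2-SVP to M06-2X/6-311+G(d,p)//B3LYP-D3(BJ)/def2-SVP, in electronic energy in the gas phase, raises the barrier, counted from the reactant at its lowest located minimum, by 3.1 kcal/mol. And going from B3LYP-D3(BJ)/def2-SVP to ωB97X-D/def2-SVP//B3LYP-D3(BJ)/def2-SVP, in electronic energy in the gas phase, raises the barrier, counted from the reactant at its lowest located minimum, by 3.7 kcal/mol.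

Where does the step lead?

The path ends with a reaction energy of -39.6 kcal/mol in electronic energy between the minima at the two ends of the path at ωB97M-V/def2-TZVP//B3LYP-D3(BJ)/def2-SVP in the gas phase.

It also shows a reaction energy of -36.7 kcal/mol in electronic energy between the minima at the two ends of the path at B3LYP-D3(BJ)/def2-SVP in the gas phase.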